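The bonds to be made and broken, named by their atom labels, can be read from the reaction as drawn: `CC(=O)[C:6]#[N+:1][O-:2].CC(C)/[CH:8]=[CH:9]/[N+](=O)[O-]>>CC(=O)[C:6]1=[N:1][O:2][C@H:8](C(C)C)[C@H:9]1[N+](=O)[O-]`. C6-C9 forms and O2-C8 forms, so two bonds form and none breaks outright. C6-N1, a triple bond in the drawn reactant, drops to a double bond. C9-C8 drops to a single bond. N1-O2 is drawn as a single bond on both sides, with a formal plus charge on N1 and a formal minus charge on O2 in the reactant and no formal charge on either atom in the product.

The first partner is a nitrile oxide: a chain of C6, N1 and O2 with an acetyl group on C6. The second is a nitroalkene, whose two alkene carbons carry an isopropyl group on C8 and a nitro group on C9. The reaction joins three atoms of the one partner to two atoms of the other, so it is a dipolar cycloaddition. The product is an isoxazoline, a five-membered ring running through C6, N1, O2, C8 and C9 and closing back to C6. Inside that ring the one double bond lies between C6 and N1. The reactants alone allow two pairings of the ends. The drawn product has O2 on C8, the carbon with the isopropyl group, and C6 on C9, the carbon with the nitro group. The acetyl group and the nitro group thus stand on neighbouring ring atoms, and C8 and C9 are both stereocentres as drawn. The calculation joins the two partners through one saddle point, at which C6, N1, O2, C8 and C9 form a ring of five atoms.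

Each number in a solvent rests on single points at the gas-phase geometries, in electronic energy at B3LYP-D3(BJ)/def2-SVP, and is set against the gas phase; the barrier is counted from the complex of the two partners; up to 0.5 kcal/mol counts as about the same. For this step the calculation gives a barrier of 16.9 kcal/mol in the gas phase. Acetonitrile lowers the barrier by 1.5 kcal/mol in the conductor-like model and lowers it by 1.1 kcal/mol in SMD. Toluene lowers the barrier by 0.7 kcal/mol in the conductor-like model and raises it by 0.3 kcal/mol in SMD: the second counts as about the same as in the gas phase. Acetonitrile leaves the barrier 0.8 kcal/mol below where toluene leaves it, both in the conductor-like model. Charges are IAO charges. The labelled atoms are, as drawn, C6, N1 and O2 of the nitrile oxide and C8 and C9 of the nitroalkene: C6-C9 and O2-C8 form between them, C6-N1 drops to a double bond, C9-C8 drops to a single bond, and N1-O2 is drawn single on both sides. The labelled atoms bear 0.17 e less charge, whatever its sign, at the transition state than at the reactant end of the path. Take 100 steps computed alike whose labelled atoms bear over 0.10 e less charge, signs aside, at the transition state: acetonitrile in the conductor-like model lowers the barrier in 31 of them, leaves it about the same in 35 and raises it in 34; this step is among the 31 with the lower barrier; in SMD acetonitrile lowers this step's barrier.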